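Look at the two molecules as drawn before you think about any energy. The first is `N#CC[N:9]=[N+:8]=[N-:5]`: a chain of three nitrogen atoms, N9, N8 and N5, with N9 carrying a methylene group that in turn holds a cyano group. N8 is drawn with a positive formal charge, N5 with a negative one. The second is `Br[C:7]#[CH:3]`: a triple bond between C7 and C3, with bromine on C7 and a hydrogen on C3. The product is `N#CC[n:9]1[n:8][n:5][c:7](Br)[cH:3]1`.

Which bonds must change? N9-C3 forms and N5-C7 forms, and the product as drawn has a ring of five atoms. Where does bromine end up? It stays on C7, the carbon now bonded to N5, while the carbon with the hydrogen is bonded to N9, next to the cyanomethyl group.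

Now you need a number for the climb, and a number needs a convention: what follows is electronic energy at B3LYP-D3(BJ)/def2-SVP in the gas phase wherever nothing else is named, with each barrier counted from the separated molecules. The saddle point and the minima were optimised at B3LYP-D3(BJ)/def2-SVP, and every other level is a single point on those structures. How does the barrier of this one step differ when you change the level? Take the levels by name, one after another.

Keep the name of the functional and change the basis set: going from B3LYP-D3(BJ)/def2-SVP to B3LYP-D3(BJ)/6-31G(d)//B3LYP-D3(BJ)/def2-SVP, in electronic energy in the gas phase, lowers the barrier, counted from the separated molecules, by 1.5 kcal/mol. Next in the list, going from B3LYP-D3(BJ)/def2-SVP to M06-2X/6-31G(d)//B3LYP-D3(BJ)/def2-SVP, in electronic energy in the gas phase, raises the barrier, counted from the separated molecules, by 3.6 kcal/mol. Then come the three remaining levels. For one of them, going from B3LYP-D3(BJ)/def2-SVP to ωB97X-D/def2-SVP//B3LYP-D3(BJ)/def2-SVP, in electronic energy in the gas phase, raises the barrier, counted from the separated molecules, by 4.1 kcal/mol. With the other basis set, going from B3LYP-D3(BJ)/def2-SVP to ωB97X-D/def2-TZVP//B3LYP-D3(BJ)/def2-SVP, in electronic energy in the gas phase, raises the barrier, counted from the separated molecules, by 7.6 kcal/mol. And finally, going from B3LYP-D3(BJ)/def2-SVP to ωB97M-V/def2-TZVP//B3LYP-D3(BJ)/def2-SVP, in electronic energy in the gas phase, raises the barrier, counted from the separated molecules, by 5.3 kcal/mol.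

What are the barriers themselves? Here you have them side by side: with the saddle point and the minima on both sides kept as optimised at B3LYP-D3(BJ)/def2-SVP, the barrier in electronic energy above the separated molecules in the gas phase comes to 14.9 kcal/mol at B3LYP-D3(BJ)/def2-SVP, 13.5 kcal/mol at B3LYP-D3(BJ)/6-31G(d), 18.6 kcal/mol at M06-2X/6-31G(d), 20.3 kcal/mol at ωB97M-V/def2-TZVP, 19.1 kcal/mol at ωB97X-D/def2-SVP and 22.6 kcal/mol at ωB97X-D/def2-TZVP.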